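What the forecaster could see was a drawing, the bonds that change, the level of theory and the medium; what it could not see was any number from the calculation. The drawing is this: `C[C:4](=O)[O:2]/[C:9](C)=[CH:1]\[C:5](c1ccc(Br)cc1)=[O:8]>>C[C:4](=O)[O:8]/[C:5](c1ccc(Br)cc1)=[CH:1]\[C:9](C)=[O:2]`.

The step drawn here, read from left to right, is a 1,5-shift of an acyl group between the two oxygens of an enol ester of a 1,3-dicarbonyl compound.

Read the labels along the chain. In the reactant the acetyl carbon C4 is bound to O2, and O2 sits on C9, which also carries a methyl group. C9 is double-bonded to C1, C1 is joined to C5, and C5 carries the bromophenyl ring and the ketone oxygen O8. In the product the same acetyl carbon is bound to O8. O8-C4 forms and O2-C4 breaks. The chain answers by swapping its double bonds: C5-C1 rises to a double bond, C9-O2 rises to a double bond, O8-C5 drops to a single bond and C1-C9 drops to a single bond. Both ends of the step hold the same kinds of group: one acetyl ester, one ketone, one carbon-carbon double bond. The bromophenyl ring stays on C5 throughout.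

From these structures one would expect the acetyl group to reach across the conjugated chain in a cyclic arrangement. The forecaster pictured C4 bound in part to both oxygens at the transition state. The forecaster reasoned that the bromophenyl ring would conjugate with the ketone in the reactant and that the methyl ketone at C9 would take over the conjugation in the product. It judged that these two arrangements should lie close in energy. The forecaster concluded that the transition state should be central. It expected both O2-C4 and O8-C4 to have the stretch of an acyl carbon shared by two oxygens, and it reasoned that O2-C4 would be somewhat shorter than O8-C4. The forecaster argued that the barrier would come from losing the conjugation of the acetyl carbonyl and from bending the acyl group into the ring. It thought that the cyclic geometry and the good nucleophilicity of the carbonyl oxygen would offset part of that cost.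

Now to the computed structures and energies. Energies are given in electronic energy at ωB97M-V/def2-TZVP//B3LYP-D3(BJ)/def2-SVP in the gas phase, unless something else is named, and a barrier is counted from the minimum at the reactant end of the path. The path between the two minima crosses a saddle point with a single imaginary frequency of 370i cm-1. How high is that pass? The calculation gives a barrier of 13.8 kcal/mol in electronic energy above the minimum at the reactant end of the path at ωB97M-V/def2-TZVP//B3LYP-D3(BJ)/def2-SVP in the gas phase. The blind forecast of 28.0 kcal/mol for the barrier in electronic energy above the minimum at the reactant end of the path at ωB97M-V/def2-TZVP//B3LYP-D3(BJ)/def2-SVP in the gas phase came out 14.2 kcal/mol too high. Between the two ends of the step, the computed figure is a reaction energy of 0.4 kcal/mol in electronic energy between the minima at the two ends of the path at ωB97M-V/def2-TZVP//B3LYP-D3(BJ)/def2-SVP in the gas phase.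

Next come the two bonds at the acetyl carbon. The ester bond on the departing side begins with O2-C4 measuring 1.39 Å at the reactant end of the path. The saddle point has O2-C4 measuring 1.74 Å at the transition state, and the forecast of 1.92 Å for O2-C4 came out 0.18 Å too long. On the receiving side the same structure has O8-C4 measuring 1.74 Å, and the forecast of 1.97 Å for O8-C4 came out 0.23 Å too long. O8-C4 at the transition state, 1.74 Å, and O2-C4, 1.74 Å, are about the same. The path finishes with O8-C4 measuring 1.39 Å at the product end of the path.

For the chain, a measure beyond length helps. By bond order is meant the Wiberg bond order in the IAO basis, by charge the IAO charge, at B3LYP-D3(BJ)/def2-SVP. At the acetyl carbon the transition state shows O8-C4 with a bond order of 0.47 at the transition state and O2-C4 with a bond order of 0.47. On the C5 side of the chain the same structure has C5-C1 with a bond order of 1.34 and O8-C5 with a bond order of 1.37. On the C9 side it has C9-O2 with a bond order of 1.40 and C1-C9 with a bond order of 1.35.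

Now the charges, atom by atom. On the acetyl carbon the calculation has a charge of 0.55 e on C4 at the reactant end of the path and a charge of 0.55 e on C4 at the transition state. On the oxygen that receives the group it has a charge of -0.45 e on O8 at the reactant end of the path and a charge of -0.40 e on O8 at the transition state. On the oxygen that gives the group up the figures are a charge of -0.33 e on O2 at the reactant end of the path and a charge of -0.39 e on O2 at the transition state.

What remains is how the bonds move along the path. Along the path the bonds change in one stage, and along the path O2-C4 and O8-C4 change together. Of the stretching of the two forming and breaking bonds in the imaginary mode, O8-C4 makes up 48%; of the stretching of the two forming and breaking bonds in the imaginary mode, O2-C4 makes up 52%. How far have the bonds come at the saddle point? O8-C4 has covered 49% of the way to its product bond order at the transition state, and O2-C4 has covered 52% of the way to its product bond order. On average the two forming and breaking bonds stand at 50% of their change in bond order. The blind forecast that the transition state would be central holds: this is a central transition state.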